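What happens to the bonds when this azomethine imine meets this alkyne, and what margin do I keep on the number for this step?

Let us start from the drawing: in `O=C1CC[N+:7](=[CH2:9])[N-:1]1.CC(C)[C:3]#[CH:4]>>CC(C)[C:3]1=[CH:4][N:1]2C(=O)CC[N:7]2[CH2:9]1`, an isopropyl group sits on C3, and a carbonyl group sits next to N1.

The step drawn here, read from left to right, is a 1,3-dipolar cycloaddition of an azomethine imine to an alkyne.

The azomethine imine is built on a five-membered ring of N1, N7, the carbonyl carbon and two methylene carbons. N1 carries the negative formal charge and N7 the positive one. N7 is also double-bonded to C9, a methylene end outside the ring. The alkyne is terminal: C4 bears one hydrogen and is triple-bonded to C3.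

The product is a single molecule with two five-membered rings that share N1 and N7, and it carries no formal charges. Its new ring runs through C3, C4, N1, N7 and C9. Two bonds form. C9-C3 joins the methylene end to the carbon that bears the isopropyl group, and N1-C4 joins N1 to the hydrogen-bearing end of the alkyne. C9-N7 drops to a single bond. C3-C4, a triple bond in the alkyne, is a double bond in the product.

The comparison is of electronic energies in the gas phase; the geometries come from B3LYP-D3(BJ)/def2-SVP and stay the same at both levels; a reaction energy is the difference between the separate, relaxed molecules of the two sides.

At B3LYP/def2-SVP this step's reaction energy is -53.1 kcal/mol; at B3LYP-D3(BJ)/def2-SVP it is -60.4 kcal/mol: the reaction energy shifts by -7.3 kcal/mol.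

For this class (137 counted steps), the median shift is -7.9 kcal/mol and eight of ten fall between -9.4 kcal/mol and -6.8 kcal/mol; this step, one of those counted, lies inside that span.

Given a further step of the class, its reaction energy at B3LYP/def2-SVP less 7.9 kcal/mol stands for the one at B3LYP-D3(BJ)/def2-SVP, usually to within 1.5 kcal/mol, as far as that span reaches from the median; the margin is on the shift between the two levels alone, not on how accurate either level is.

Applied to this step, the rule turns -53.1 kcal/mol into -61.0 kcal/mol (less 7.9 kcal/mol), where B3LYP-D3(BJ)/def2-SVP gives -60.4 kcal/mol; 0.6 kcal/mol apart, inside the margin.

How often such an estimate holds was counted on some computed cases of the class; for further cases it may hold less often.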